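Start with the groups around the reacting atoms. In `C1CC1[C:2]#[N+:4][O-:5]` the carbon C2 carries a cyclopropyl ring and is triply bonded to N4, which bears a formal positive charge; the terminal oxygen O5 bears the negative one. In `CO/[CH:6]=[CH:3]/C=O` the double bond C6-C3 has a methoxy group on C6 and an aldehyde group on C3, placed trans across the alkene. The product `CO[C@H:6]1[C:2](C2CC2)=[N:4][O:5][C@@H:3]1C=O` is a five-membered ring built from C2, N4, O5, C3 and C6, with the methoxy and aldehyde groups still on their own carbons.

Reading the drawings side by side gives the list of changes. C2-C6 forms and O5-C3 forms. C2-N4 drops to a double bond, and C6-C3 drops to a single bond. At the transition state the reacting atoms form a ring of five atoms, and the aldehyde's carbonyl group is s-cis to the reacting double bond C6-C3.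

That leaves several things open. Do the carbon-carbon bond and the carbon-oxygen bond close in one go or one after the other? Where on the path does the top of the hill lie? How high is it?

Two conventions are needed to follow the path. For the bookkeeping of the bonds, charges are IAO charges and bond orders are Wiberg bond orders in the IAO basis. For the energies, barriers are counted from the complex of the two partners; unless something else is named they are given in electronic energy, in the gas phase, at B3LYP-D3(BJ)/def2-SVP.

Now walk from the reactant end. The thing to watch is the pair of gaps, from C2 to C6 and from O5 to C3, at the place where the energy reaches its top. In the calculation, 35% into the stretch of the path in which the bonds change, the electronic energy at B3LYP-D3(BJ)/def2-SVP in the gas phase stands at 20.6 kcal/mol above the complex of the two partners; C2-C6 is 2.00 Å long (bond order 0.40), O5-C3 is 2.35 Å long (0.21). This is the saddle point itself: the transition state lies at 35% of the stretch of the path in which the bonds change.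

How high is the hill, then? The path's own top corresponds to a 20.6 kcal/mol barrier in electronic energy above the complex of the two partners at B3LYP-D3(BJ)/def2-SVP in the gas phase. A single-point energy on the same geometries yields a 22.6 kcal/mol barrier in electronic energy above the complex of the two partners at ωB97M-V/def2-TZVP//B3LYP-D3(BJ)/def2-SVP in the gas phase.

Past the top, the interesting atom is O5. Has the oxygen end of the ring closed by the time the carbon end looks like an ordinary single bond? Look again at both gaps further on toward the product, where 75% into the stretch of the path in which the bonds change, the electronic energy at B3LYP-D3(BJ)/def2-SVP in the gas phase stands at 3.8 kcal/mol above the complex of the two partners; C2-C6 is 1.58 Å long (bond order 0.88), O5-C3 is 1.92 Å long (0.62).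

What remains is the question of sequence for the two new ring bonds. Does the ring close in separate stages? Computed bond orders followed over the whole route show that the path has a single stage. Within it, along the path C2-C6 changes before O5-C3.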